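`Br[C:9]#[N+:3][O-:4].CC[C:8](C=O)=[CH2:2]`

Before any energy is quoted, it pays to ask what the drawing alone commits us to. The reacting atoms form a ring of five: C9, N3 and O4 from `Br[C:9]#[N+:3][O-:4]`, and C8 and C2 from `CC[C:8](C=O)=[CH2:2]`. In the first partner, C9 carries the bromine and is drawn with a triple bond to N3, which bears a formal positive charge, while O4 bears the negative one. In the second, C8 holds both the ethyl group and the aldehyde group, and C2 is the methylene end of the alkene. The product `CC[C@@:8]1(C=O)[C:9](Br)=[N:3][O:4][CH2:2]1` tells which ends meet. C9-C8 forms. O4-C2 forms. Within the old partners, C9-N3 drops to a double bond and C8-C2 drops to a single bond.

That is all the structures settle. What remains open? How high does the energy stand at the top of the path? Where along the path does that top lie? And do the two new bonds close as a pair, or one by one?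

None of these can be discussed until the conventions are fixed. For the energies, barriers are counted from the complex of the two partners; unless something else is named they are given in electronic energy, in the gas phase, at B3LYP-D3(BJ)/def2-SVP. For the bonding, bond orders are Wiberg bond orders in the IAO basis and charges are IAO charges.

A sceptic wants the starting positions of the four atoms that have to meet, C9 facing C8 and O4 facing C2. In the calculation, 2% into the stretch of the path in which the bonds change, the electronic energy at B3LYP-D3(BJ)/def2-SVP in the gas phase stands at 5.8 kcal/mol above the complex of the two partners; C9-C8 is 2.65 Å long (bond order 0.04), O4-C2 is 2.52 Å long (0.07).

Now the height of the pass. The computed path has a barrier of 10.7 kcal/mol in electronic energy above the complex of the two partners at B3LYP-D3(BJ)/def2-SVP in the gas phase. One number from one method deserves a second opinion, and the same geometry re-evaluated shows a barrier of 13.8 kcal/mol in electronic energy above the complex of the two partners at ωB97M-V/def2-TZVP//B3LYP-D3(BJ)/def2-SVP in the gas phase.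

A height says nothing about position, which is the next thing to know. Located on the path, the transition state comes at 34% of the stretch of the path in which the bonds change. How do the two forming bonds compare at that place? By their bond orders, O4-C2 and C9-C8 are about equally far along at the transition state.

The saddle point is a single place, though, and a pairing seen there is silent about the rest of the way. What is needed is a look beyond the top, at the same two distances and the same two bond orders, with the energy alongside. On the product side, 77% into the stretch of the path in which the bonds change, the electronic energy at B3LYP-D3(BJ)/def2-SVP in the gas phase stands at 9.6 kcal/mol below the complex of the two partners; C9-C8 is 1.84 Å long (bond order 0.73), O4-C2 is 1.78 Å long (0.73).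

Two places checked by eye are still only two places. What does the full course of the bond orders say about the question of sequence? Followed from end to end, along the path O4-C2 and C9-C8 change together.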